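`CO[C:6]1=[CH:7][C@H:8](c2ccccc2)[S:5](=O)(=O)[CH2:9]1>>CO[C:6](/[CH:7]=[CH:8]/c1ccccc1)=[CH2:9].O=[S:5]=O`

`O=C[C:6]1=[CH:7][C@@H:8](c2ccccc2)[S:5](=O)(=O)[CH2:9]1>>O=C[C:6](/[CH:7]=[CH:8]/c1ccccc1)=[CH2:9].O=[S:5]=O`

The pair shown is made of two reactions of a single class: from left to right as drawn, a cheletropic loss of sulfur dioxide from a 3-sulfolene to a diene each time.

The two structures differ at C6: the methoxy member carries a methoxy group there, the formyl member a formyl group. On the left-hand side of each reaction stands one molecule, a five-membered ring of S5, C6, C7, C8 and C9. In that ring S5 bears two oxygen atoms, C8 bears a phenyl group and one hydrogen, C9 is a methylene carbon, and C6 and C7 are joined by a double bond. On the right-hand side stand two molecules: sulfur dioxide, which holds S5 and its two oxygen atoms, and the diene, an open chain of four carbons running C9, C6, C7, C8. In both members two bonds break, C8-S5 and C9-S5, and the ring is open. C8-C7 rises to a double bond, C6-C9 rises to a double bond, and C7-C6 drops to a single bond. The changed group sits on C6 on both sides of the reaction, and C6 is one of the atoms whose bonds change. On the left-hand side C6 is a ring atom next to C9, which holds S5. On the right-hand side C6 is an inner carbon of the diene, bonded to the methylene end C9 and to C7.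

A difference of 1.0 kcal/mol or less is too close to call; above that, the lower reaction energy is the more negative or less positive one; at neither level is a structure relaxed again: reactants and products stand as optimised at B3LYP-D3(BJ)/def2-SVP; only the level changes; the reaction energies stay electronic and in the gas phase; for both members the reaction energy is taken between the separate, relaxed molecules of the two sides, right-hand side less left-hand side.

Taken at B3LYP-D3(BJ)/def2-SVP, the reaction energy is 4.4 kcal/mol in the methoxy member's case and 5.5 kcal/mol in the formyl member's; the two differ by 1.1 kcal/mol, with the methoxy member the lower.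

At B3LYP-D3(BJ)/def2-TZVP the methoxy member shows a reaction energy of 8.5 kcal/mol, the formyl member one of 10.1 kcal/mol, so that the methoxy member lies 1.6 kcal/mol lower.

The difference, the formyl member's reaction energy less the methoxy member's, is what a formal exchange would cost or give: the formyl member's reaction forwards together with the methoxy member's backwards.

On going from B3LYP-D3(BJ)/def2-SVP to B3LYP-D3(BJ)/def2-TZVP the reaction energy of the methoxy member shifts by +4.1 kcal/mol, the one of the formyl member by +4.6 kcal/mol: the difference goes from +1.1 kcal/mol to +1.6 kcal/mol, a change of 0.5 kcal/mol.

Within the class (397 counted pairs from 293 reactions), one reaction energy shifts by 4.3 kcal/mol and a pair's difference by 0.5 kcal/mol (median sizes); in eight pairs out of ten the difference changes by 1.1 kcal/mol at most; of 300 pairs with a lower member at B3LYP-D3(BJ)/def2-SVP, that member is still the lower at B3LYP-D3(BJ)/def2-TZVP in 274, the other one in none, and the call is too close in 26; that count includes this pair.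

If the pair is a new one of this class, the difference at B3LYP-D3(BJ)/def2-SVP is kept as the estimate at B3LYP-D3(BJ)/def2-TZVP, with 1.1 kcal/mol either way covering eight cases out of ten; of the 300 ranked pairs the ranking survives in 274; for a single reaction energy the median shift is 4.3 kcal/mol, two times the difference's 0.5 kcal/mol or more; the accuracy of either level is not what these counts test.

This pair's own difference changes by 0.5 kcal/mol between the two settings, within the rule's 1.1 kcal/mol; the ranking is the same both times: the methoxy member lies lower at B3LYP-D3(BJ)/def2-SVP and at B3LYP-D3(BJ)/def2-TZVP.

How often such an estimate holds was counted on some computed cases of the class; for further cases it may hold less often.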